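On seeing the structures, the forecaster thought of a one-step fragmentation in which a hydrogen crosses a small ring while a carbon-carbon bond gives way. The starting material is `[CH3:3][O:2][C@@H:9](C)[CH2:8]O`, a methyl ether whose oxygen O2 sits on the carbon C9, and C9 also bears a methyl group and the hydroxymethyl carbon C8. Written with its labels, the reaction is `C[C@H:9]([O:2][CH3:3])[CH2:8]O>>C[CH:9]=[O+:2][CH2-:3].O[CH3:8]`. The hydrogen H3 begins on the methoxy carbon C3. The C3-H3 bond breaks, the C8-H3 bond forms and the C9-C8 bond breaks, so C8 departs with its hydroxyl group as methanol, `CO`. What stays is `[CH2-:3][O+:2]=[CH:9]C`, drawn with a positive oxygen O2 doubly bonded to C9 and a negative carbon C3 still attached to that oxygen.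

The forecaster reasoned that the cost of the step would lie in this leftover fragment. It reasoned that O2 keeps C3, so that the product would carry a carbanion next to a positively charged oxygen. With nothing around the molecule to steady separated charges, such a species was expected to lie high above the reactant. The forecaster thought that the methyl group on C9 might help the cationic end somewhat, and it thought that the hydroxyl group on C8 would make the leaving fragment a decent neutral molecule. Neither effect was expected to make up for the charge separation. The barrier should therefore be very large, beyond that of an ordinary hydrogen shift through a ring. The forecaster argued that a climb toward so costly a product should give a late transition state. From that it inferred that C9-C8 should already be pulled well apart at the top. The hydrogen was expected to be past the midpoint of its journey, so that C3-H3 should be clearly stretched.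

Now to the calculation, starting with the geometry. The reacting atoms C3, H3, C8, C9 and O2 make up a ring of five atoms at the saddle point. In the starting ether the calculation gives C3-H3 measuring 1.11 Å at the reactant end of the path and C9-C8 measuring 1.53 Å. At the top of the path it gives C8-H3 at 1.37 Å and C3-H3 at 1.43 Å and C9-C8 at 2.49 Å at the transition state. For the travelling hydrogen, C8-H3 at the transition state, 1.37 Å, is shorter than C3-H3, 1.43 Å.

Distances are one way to look at the bonds, and the bonding itself is another. For what comes next, bond orders are Wiberg bond orders in the IAO basis and charges are IAO charges, at B3LYP-D3(BJ)/def2-SVP. The calculation finds a bond order of 0.51 for C8-H3 at the transition state and a bond order of 0.45 for C3-H3. For the carbon-carbon bond it finds a bond order of 0.30 for C9-C8, and for the ether bond to C9 it finds a bond order of 1.27 for O2-C9. As an overall gauge, on average the three forming and breaking bonds stand at 58% of their change in bond order. The calculation also gives a synchronicity of 0.91 at the transition state, and along the path the bonds change in one stage.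

The charges tell how the negative end builds up. The methoxy carbon goes from a charge of -0.17 e on C3 at the reactant end of the path to a charge of -0.26 e on C3 at the transition state. The departing carbon goes from a charge of -0.02 e on C8 at the reactant end of the path to a charge of -0.20 e on C8 at the transition state.

That leaves the energies. For these, the level is M06-2X/def2-TZVP//B3LYP-D3(BJ)/def2-SVP in the gas phase and the energies are given in electronic energy, unless something else is named; a barrier is counted from the minimum at the reactant end of the path. The calculation gives a 98.9 kcal/mol barrier in electronic energy above the minimum at the reactant end of the path at M06-2X/def2-TZVP//B3LYP-D3(BJ)/def2-SVP in the gas phase. For the whole step it gives a reaction energy of 76.3 kcal/mol in electronic energy between the minima at the two ends of the path at M06-2X/def2-TZVP//B3LYP-D3(BJ)/def2-SVP in the gas phase.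

The guesses can now be taken one at a time. On the height of the climb, the blind forecast of 82.0 kcal/mol for the barrier in electronic energy above the minimum at the reactant end of the path at M06-2X/def2-TZVP//B3LYP-D3(BJ)/def2-SVP in the gas phase came out 16.9 kcal/mol too low. On the bond to the hydrogen, the blind forecast of 1.42 Å for C3-H3 at the transition state came out 0.01 Å too short, which counts as a hit. On the carbon-carbon bond, the forecast of 2.15 Å for C9-C8 came out 0.34 Å too short. On the place of the saddle point along the path, the blind forecast that the transition state would be late does not hold: this is a central transition state.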